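Question: how high is the barrier, and how does the transition state look, when `[CH2-]/[N+](C)=C/C#N` and `C=CC1CC1` combine to `CN1C[C@H](C2CC2)C[C@H]1C#N`?

The forecaster could see the drawn structures, the list of bonds that change, and the method that was going to be applied; it could see no energy, no distance and no bond order. What anyone reads off the drawings is this. The labelled reaction is `C/[N+:9]([CH2-:1])=[CH:4]\C#N.C1CC1[CH:7]=[CH2:6]>>C[N:9]1[CH2:1][C@H:7](C2CC2)[CH2:6][C@H:4]1C#N`. As for the names, partner A is `[CH2-:1]/[N+:9](C)=[CH:4]/C#N`, which bears C1, C4 and N9, and partner B is `[CH2:6]=[CH:7]C1CC1`, which bears C6 and C7. In partner A the nitrogen N9 carries a formal positive charge and a methyl group, C1 is a methylene end with a formal negative charge, and C4 bears the cyano group. In partner B the terminal methylene C6 is doubly bonded to C7, and C7 bears the cyclopropyl ring. C4-C6 forms and C1-C7 forms, so a five-membered ring with one nitrogen closes.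

The forecaster reasoned that the cyano group pulls electron density toward C4 and brings down the empty orbital of the ylide. It thought that the cyclopropyl group acts as a mild donor and builds up density at C6 in the filled orbital of the alkene. The alkene was expected to give into the ylide, so the contact of C4 with C6 should be the tighter of the two at the saddle point. The contact of C1 with C7 was expected to stay more open, since the forecaster thought that the ring on C7 hampers the approach of C1. On the energy, the forecaster judged that neither partner is strongly activated. It reasoned that making two carbon-carbon bonds while disturbing the delocalised ylide and the double bond should cost real energy, so the climb was expected to be moderate. The forecaster assumed that much heat is released, and it inferred that the saddle point should lie near the reactant side.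

Now the geometry. The optimised saddle point, of exo shape, has a C4-C6 distance of 2.42 Å at the transition state. The forecast of 2.15 Å for C4-C6 was 0.27 Å too short. The other contact appears as a C1-C7 distance of 2.35 Å. For this second distance, the forecast of 2.45 Å for C1-C7 was 0.10 Å too long, which counts as a hit. The guess that C4-C6 would be the tighter contact did not hold: C1-C7 is slightly shorter. Once the ring is closed, the path ends with a C4-C6 distance of 1.56 Å at the product end of the path and a C1-C7 distance of 1.56 Å.

How far have the bonds come at that point? A convention is needed: by bond order is meant the Wiberg bond order in the IAO basis, by charge the IAO charge, at B3LYP-D3(BJ)/def2-SVP. On that scale the calculation finds that the bond order of C4-C6 at the transition state, 0.27, and that of C1-C7, 0.30, are about the same. The bonds inside the partners answer with a bond order of 1.61 for C6-C7 at the transition state and a bond order of 1.36 for C1-N9. Expressed as progress, on average the two forming bonds stand at 27% of their change in bond order. Concerning the place of the saddle point on the path, the blind forecast that the transition state would be early holds: this is an early transition state.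

The frontier orbitals of the two molecules can be set against each other: the gap from the HOMO of partner B to the LUMO of partner A at B3LYP-D3(BJ)/def2-SVP, 5.1 eV, is smaller than the gap from the HOMO of partner A to the LUMO of partner B at B3LYP-D3(BJ)/def2-SVP, 5.6 eV.

Then the energies, under one convention: the level is ωB97M-V/def2-TZVP//B3LYP-D3(BJ)/def2-SVP in the gas phase and the energies are given in enthalpy, unless something else is named; a barrier is counted from the complex of the two partners. Between its two ends the path has a reaction energy of -53.3 kcal/mol in enthalpy between the minima at the two ends of the path at ωB97M-V/def2-TZVP//B3LYP-D3(BJ)/def2-SVP in the gas phase. Bending the partners into their shapes at the saddle point has a price, and the electronic distortion energy of partner B at B3LYP-D3(BJ)/def2-SVP in the gas phase, 5.8 kcal/mol, is smaller than that of partner A, 9.1 kcal/mol. Against this cost stands an electronic interaction energy of -14.4 kcal/mol between the two distorted partners at the transition state at B3LYP-D3(BJ)/def2-SVP in the gas phase. The height of the saddle point itself comes out as a barrier in enthalpy above the complex of the two partners at ωB97M-V/def2-TZVP//B3LYP-D3(BJ)/def2-SVP in the gas phase that comes to 6.8 kcal/mol. The blind forecast of 17.0 kcal/mol for the barrier in enthalpy above the complex of the two partners at ωB97M-V/def2-TZVP//B3LYP-D3(BJ)/def2-SVP in the gas phase was 10.2 kcal/mol too high.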